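Which bonds have to be made and broken in `C/[N:5]=[N+:9](\C)[N-:4]c1cc(F)cc(F)c1.[CH:6]#[CH:2]>>C[N:5]1[N:9](C)[N:4](c2cc(F)cc(F)c2)[CH:2]=[CH:6]1`? N5-C6 and N4-C2 form, and as drawn no bond breaks outright.

As drawn, from left to right, this step is a 1,3-dipolar cycloaddition of an azimine to an alkyne.

What does the nitrogen partner look like? `C/[N:5]=[N+:9](\C)[N-:4]c1cc(F)cc(F)c1` is a chain of three nitrogen atoms, N5, N9 and N4. N5 carries a methyl group and is joined to N9 by a double bond. N9, in the middle of the chain, carries another methyl group and the formal positive charge. N4 carries the formal negative charge, is joined to N9 by a single bond as drawn, and bears a phenyl ring with a fluorine atom at each of the two positions meta to N4.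

What does the other partner bring? `[CH:6]#[CH:2]` is ethyne: C6 and C2 are joined by a triple bond, and each carbon bears one hydrogen. It has no substituent, so the two carbons are alike as drawn and only their labels tell them apart.

Which other bonds change as drawn? N5-N9 drops to a single bond, and C6-C2 drops from a triple bond to a double bond.

What is new in the product? `C[N:5]1[CH:6]=[CH:2][N:4](c2cc(F)cc(F)c2)[N:9]1C` holds a ring of five atoms, running N5, N9, N4, C2, C6. N5 now bears its methyl group and C6, N4 its aryl group and C2, and neither formal charge remains. The ring's two carbons each still bear one hydrogen.

Both barriers are electronic energies in the gas phase, counted from the separated molecules, on geometries from B3LYP-D3(BJ)/def2-SVP. At M06-2X/def2-TZVP this step's barrier is 16.5 kcal/mol, at ωB97M-V/def2-TZVP 15.7 kcal/mol: a move by -0.8 kcal/mol. The 255 steps of its class computed alike show -0.9 kcal/mol in the median for that change, eight of ten between -1.7 kcal/mol and -0.2 kcal/mol: this step lies inside that span. For a next step of this class computed alike: add the class's median to the barrier at M06-2X/def2-TZVP and allow for 0.8 kcal/mol: so near the sum came to the barrier at ωB97M-V/def2-TZVP in eight of ten or more of these steps. On this step itself 16.5 kcal/mol with the median added gives 15.6 kcal/mol, 0.1 kcal/mol from the 15.7 kcal/mol at ωB97M-V/def2-TZVP: within that allowance.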